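Let me read the drawing first: `c1ccc([C:4]#[N+:6][S-:5])cc1.N#CC[CH:3]=[CH2:7]>>N#CC[C@@H:3]1[C:4](c2ccccc2)=[N:6][S:5][CH2:7]1`. I take the left side atom by atom. C4 carries the phenyl ring. C4 is also joined to N6 by a triple bond, and N6 is joined to S5. N6 bears the formal plus charge and S5 the formal minus charge. I treat those three atoms as one unit. The other partner is `[CH2:7]=[CH:3]CC#N`. C3 and C7 share the double bond. C7 is a methylene end. C3 carries one hydrogen and a methylene group, and that methylene group carries the cyano group.

Now the right side. `N#CC[C@H:3]1[CH2:7][S:5][N:6]=[C:4]1c1ccccc1` holds a five-membered ring. Walking round it I meet C3, C4, N6, S5 and C7, and C7 closes back onto C3. Two bonds form: C4-C3 and S5-C7. C3-C7 drops to a single bond. C4-N6 is drawn triple on the left and double on the right. C4 keeps its phenyl ring, and C3 keeps its side chain with the cyano group. The formal charges are gone from the drawing.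

As drawn, from left to right, this step is a 1,3-dipolar cycloaddition of a nitrile sulfide to an alkene.

The atoms I watch are C4 and C3, S5 and C7. From here on I need the calculation, and I fix my terms now. Unless something else is named, barriers are counted from the complex of the two partners and given in electronic energy, in the gas phase, at B3LYP-D3(BJ)/def2-SVP. By bond order is meant the Wiberg bond order in the IAO basis, by charge the IAO charge.

Now I follow the path from the reactant end to the product end. Where does the transition state lie? 42% of the stretch of the path in which the bonds change lies before the transition state.

I go to that point and read the atoms that have to meet: C4 with C3, S5 with C7. 42% into the stretch of the path in which the bonds change, the electronic energy at B3LYP-D3(BJ)/def2-SVP in the gas phase stands at 13.2 kcal/mol above the complex of the two partners; C4-C3 is 2.26 Å long (bond order 0.28), S5-C7 is 2.64 Å long (0.31).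

How high is the barrier? The calculation gives a barrier that comes to 13.2 kcal/mol above the complex of the two partners, in electronic energy at B3LYP-D3(BJ)/def2-SVP in the gas phase. Beside it stands a barrier that comes to 15.7 kcal/mol above the complex of the two partners, in electronic energy at ωB97M-V/def2-TZVP//B3LYP-D3(BJ)/def2-SVP in the gas phase.

How far along is the transition state by bond order? The two forming bonds have made 31% of their change in bond order at the transition state, on average: by that measure (under 40% early, over 60% late) it is early; where it lies on the way, in per cent of the stretch, is another measure. The path runs in one stage.

I keep my eye on C4-C3 and S5-C7 and go on. 96% into the stretch of the path in which the bonds change, the electronic energy at B3LYP-D3(BJ)/def2-SVP in the gas phase stands at 21.4 kcal/mol below the complex of the two partners; C4-C3 is 1.59 Å long (bond order 0.93), S5-C7 is 2.12 Å long (0.88).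

From the point at 96% of that stretch the energy has 12.9 kcal/mol yet to fall to the minimum at the product end of the path. In the calculation the step has a reaction energy of -34.3 kcal/mol between the minima at the two ends of the path, in electronic energy at B3LYP-D3(BJ)/def2-SVP in the gas phase. B3LYP-D3(BJ)/def2-SVP puts this step's reaction energy too high: on the same geometries ωB97M-V/def2-TZVP gives -43.0 kcal/mol.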